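As drawn, a cyano group, a hydroxyl group and a formyl group sit on or next to the reacting atoms of this step: `C[C@H:9]([C:2]#N)[C@H:3](O)[CH:7]=O>>C/[CH:9]=[CH:3]/O.N#[C:2][CH:7]=O`. The steps of its class are taken from two public data sets and computed anew: those in which the same pattern of bonds between the same elements forms, breaks and changes in order. The reactant `C[C@H:9]([C:2]#N)[C@H:3](O)[CH:7]=O` is a chain of four carbons with a nitrile branch. C9 bears a methyl group, a hydrogen and the cyano group, whose carbon is C2. C3, its neighbour in the chain, bears a hydroxyl group and a hydrogen, and it links C9 to C7. C7 is the aldehyde carbon, with its doubly bonded oxygen and its hydrogen. Both C9 and C3 are drawn as stereocentres. C2 and C7 hang from the two ends of the C3-C9 bond, one on each carbon, and in the reactant no bond joins them. All the bonds that change in this step lie between carbon atoms; the bonds to hydrogen, oxygen and nitrogen stay as drawn. One molecule gives two. C3-C7 breaks and C9-C2 breaks in the same step. The new C7-C2 bond puts the cyano group on the formyl carbon and gives formyl cyanide `N#[C:2][CH:7]=O`. C3-C9 rises to a double bond, which gives the enol `C/[CH:9]=[CH:3]/O`, with the methyl group on C9 and the hydroxyl group on C3 drawn trans across it and a hydrogen on each of the two carbons. Neither carbon remains a stereocentre. At the saddle point the reacting atoms C2, C3, C7 and C9 form a ring of four atoms. The geometries come from B3LYP-D3(BJ)/def2-SVP; the barriers, electronic energies in the gas phase, count from the minimum at the reactant end of the path. The barrier of this step: 74.9 kcal/mol at B3LYP/def2-SVP; 74.6 kcal/mol at B3LYP-D3(BJ)/def2-SVP; the move, -0.3 kcal/mol. In its class, 413 steps computed alike, the same change comes to -0.5 kcal/mol in the median and to between -1.3 kcal/mol and +0.1 kcal/mol in eight of ten: this step lies inside that span. The class's median move, -0.5 kcal/mol, is small: what counts on a next step of this class computed alike is the allowance: the barrier at B3LYP/def2-SVP with the median added came within 0.8 kcal/mol of the barrier at B3LYP-D3(BJ)/def2-SVP in eight of ten or more of these steps. For this step the sum is 74.4 kcal/mol and the barrier at B3LYP-D3(BJ)/def2-SVP 74.6 kcal/mol: 0.2 kcal/mol apart, within the allowance; without the median added the miss is 0.3 kcal/mol; this step is one of the 413 steps counted.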